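`COC(=O)[C:3](C#N)=[N+:6]=[N-:5].CS[CH:8]=[CH2:1]`

The diazo carbon C3 of `COC(=O)[C:3](C#N)=[N+:6]=[N-:5]` bears two groups besides its nitrogens: a methyl ester, attached through its carbonyl carbon, and a cyano group, attached through its nitrile carbon. C3 has no hydrogen. Next to it lies N6, which carries the formal plus charge, and at the end of the chain stands N5, which carries the formal minus charge. The partner, `CS[CH:8]=[CH2:1]`, is methyl vinyl sulfide: C8 bears one hydrogen and the sulfur of a methylthio group, while C1 is a bare methylene end with two hydrogens. The reaction as drawn is `COC(=O)[C:3](C#N)=[N+:6]=[N-:5].CS[CH:8]=[CH2:1]>>COC(=O)[C@@:3]1(C#N)[N:6]=[N:5][C@H:8](SC)[CH2:1]1`. The step drawn here, read from left to right, is a 1,3-dipolar cycloaddition of a diazo compound to an alkene.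

Two bonds form, one at each end of the three-atom chain of the diazo compound: C3-C1 joins the diazo carbon to the methylene end, and N5-C8 joins the terminal nitrogen to the sulfur-bearing carbon. C3-N6 drops to a single bond, and C1-C8 drops to a single bond. N6 and N5 are drawn doubly bonded on both sides of the arrow. At the saddle point, C3, N6, N5, C8 and C1 form a ring of five atoms, and the ester carbonyl group there is s-cis to the C3-N6 bond. The product `COC(=O)[C@:3]1(C#N)[CH2:1][C@@H:8](SC)[N:5]=[N:6]1` has a new five-membered ring, and its formal charges are gone. C3 now bears the ester group, the cyano group, N6 and C1, while C8 bears hydrogen, the methylthio group, N5 and C1. Both carbons are stereocentres, each with a definite arrangement as drawn.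

Electronic energies in the gas phase, barriers from the separated molecules; both levels on geometries from B3LYP-D3(BJ)/def2-SVP. The barrier of this step: 22.8 kcal/mol at M06-2X/def2-TZVP; 20.7 kcal/mol at ωB97M-V/def2-TZVP; the move, -2.1 kcal/mol. Over 639 steps of the class, computed alike, that change has a median of -1.5 kcal/mol; its middle eight tenths run from -2.0 kcal/mol to -0.9 kcal/mol: this step lies under the lower end of that span. In eight of ten or more of these steps the class's median, added to the barrier at M06-2X/def2-TZVP, gave the barrier at ωB97M-V/def2-TZVP to within 0.6 kcal/mol: on a next step of the class computed alike allow for that much. For this step the sum is 21.3 kcal/mol and the barrier at ωB97M-V/def2-TZVP 20.7 kcal/mol: 0.6 kcal/mol apart, within the allowance; that allowance is the span's longer side: a step can lie beyond the nearer end of the span and within the allowance; with nothing added the two barriers lie 2.1 kcal/mol apart; this step is one of the 639 steps counted.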